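The ethoxy member starts from `[CH2:4]=[CH:7][C@@H:5](OCC)[O:6][C:3](=[CH2:9])OC` and the cyclopropyl member from `[CH2:4]=[CH:7][C@@H:5]([O:6][C:3](=[CH2:9])OC)C1CC1`. Read from the drawings, both reactants share one frame: C5 bears a vinyl group, made of C7 and C4, and is joined through O6 to C3, which holds a methoxy group and the methylene end C9. The one change sits on C5, an atom that loses a bond in the reaction: an ethoxy group stands there in one member and a cyclopropyl group in the other. The labelled step of the ethoxy member is `CCO[C@H:5]([CH:7]=[CH2:4])[O:6][C:3](OC)=[CH2:9]>>CCO/[CH:5]=[CH:7]\[CH2:4][CH2:9][C:3](OC)=[O:6]`. C9-C4 forms, O6-C5 breaks, and the reacting atoms form a ring of six atoms, a boat, at the transition state of both members. In the products, `CCO/[CH:5]=[CH:7]\[CH2:4][CH2:9][C:3](=[O:6])OC` and `CO[C:3](=[O:6])[CH2:9][CH2:4]/[CH:7]=[CH:5]\C1CC1`, O6 is the carbonyl oxygen of an ester group with C3 as its carbon, a double bond joins C5 and C7, and C3-C9 and C4-C7 have dropped from double to single bonds.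

From these structures the forecaster reasoned that C5 would take on some cationic character in the breaking of O6-C5. It reasoned that a group able to donate into C5 would stabilise the transition state and lower the barrier. The forecaster judged the lone pair on the ethoxy oxygen a strong donor of this kind, while the cyclopropyl group was thought to donate more weakly through its ring bonds. It expected the two oxygens on C5 of the ethoxy member to loosen O6-C5 already in the reactant. The forecaster concluded that the ethoxy member would have the lower barrier and guessed the size of the gap.

The level is ωB97M-V/def2-TZVP//B3LYP-D3(BJ)/def2-SVP in the gas phase and the energies are given in electronic energy, unless something else is named; a barrier is counted from the reactant at its lowest located minimum. On the order of the pair, the blind forecast that the ethoxy member would have the lower barrier holds: the barrier in electronic energy above the reactant at its lowest located minimum at ωB97M-V/def2-TZVP//B3LYP-D3(BJ)/def2-SVP in the gas phase for the cyclopropyl member, 27.1 kcal/mol, is higher than that for the ethoxy member, 23.2 kcal/mol. For the size of the gap, the blind forecast of 3.0 kcal/mol for the gap by which the ethoxy member would lie below the other, both barriers taken in electronic energy above the reactant at its lowest located minimum at ωB97M-V/def2-TZVP//B3LYP-D3(BJ)/def2-SVP in the gas phase, came out 0.9 kcal/mol too small, which counts as a hit. With the ethoxy group on C5 in place of the cyclopropyl group, the barrier in electronic energy above the reactant at its lowest located minimum at ωB97M-V/def2-TZVP//B3LYP-D3(BJ)/def2-SVP in the gas phase of the ethoxy member lies 3.9 kcal/mol below that of the cyclopropyl member.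

The transition states come next, taken one bond at a time. The bond at the changed carbon is O6-C5. By bond order is meant the Wiberg bond order in the IAO basis, at B3LYP-D3(BJ)/def2-SVP. The share of its change in bond order that O6-C5 has made at the transition state of the ethoxy member, 58%, is larger than that at the transition state of the cyclopropyl member, 52%. The other bond in play is C9-C4, the new bond between the vinyl end and the methylene end. The two members are about the same in the mean share of their change in bond order that the two forming and breaking bonds have made and the share of its change in bond order that C9-C4 has made, all at the transition state. Inside the ethoxy member, O6-C5 is further along than C9-C4 at the transition state of the ethoxy member; inside the cyclopropyl member, O6-C5 is further along than C9-C4 at the transition state of the cyclopropyl member. For the evenness of the two bond changes, the synchronicity at the transition state of the ethoxy member, 0.46, is smaller than that at the transition state of the cyclopropyl member, 0.55. Along the path, the transition state is early in both members. At the end of the step, the reaction energy in electronic energy between the separate, relaxed molecules of the two sides at ωB97M-V/def2-TZVP//B3LYP-D3(BJ)/def2-SVP in the gas phase for the cyclopropyl member, -36.5 kcal/mol, is lower than that for the ethoxy member, -34.1 kcal/mol. Finally, the barrier in electronic energy above the reactant at its lowest located minimum at B3LYP-D3(BJ)/def2-SVP in the gas phase for the cyclopropyl member, 21.4 kcal/mol, is higher than that for the ethoxy member, 16.2 kcal/mol.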